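The structures in `C/[C:1](CC#N)=[S+:5]\[O-:9].COC(=O)[CH:8]=[CH2:7]>>COC(=O)[C@@H:8]1[C@@:1](C)(CC#N)[S:5][O:9][CH2:7]1` place distinct groups at the reacting atoms: C1 bears a methyl group and a cyanomethyl group and is doubly bonded to S5, S5 carries O9, C8 of the alkene bears the ester group, and C7 is a bare methylene end. The step drawn here, read from left to right, is a 1,3-dipolar cycloaddition of a sulfine (a thiocarbonyl oxide) to an alkene. The new bonds C1-C8 and O9-C7 form, and the product is a ring of C1, S5, O9, C7 and C8. This text follows the exo transition state, in which the ester carbonyl group is s-trans to the C7-C8 double bond and the reacting atoms form a ring of five.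

The forecaster reasoned that the cyano group should pull electron density from the dipole and make it less nucleophilic at carbon. The forecaster argued that C1 would bond to the less electrophilic end of the alkene at C8. The forecaster reasoned that the attachment of the oxygen end to the methylene terminus should help an asynchronous approach. The forecaster concluded that two substituted carbons meeting at C1-C8 should push the barrier above that of a matched cycloaddition. For the whole step, one would expect two sigma bonds to replace two pi bonds and a charge-separated dipole to become a neutral ring. The forecaster reasoned that the weak sulfur-oxygen single bond and eclipsing around the new quaternary carbon should temper that gain. Even so, the step should run downhill.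

For the height of the climb, unless something else is named, an energy here is an electronic energy at ωB97M-V/def2-TZVP on geometries from B3LYP-D3(BJ)/def2-SVP in the gas phase, and a barrier is counted from the separated molecules. The calculation arrives at a barrier of 20.2 kcal/mol in electronic energy above the separated molecules at ωB97M-V/def2-TZVP//B3LYP-D3(BJ)/def2-SVP in the gas phase. The blind forecast of 22.0 kcal/mol for the barrier in electronic energy above the separated molecules at ωB97M-V/def2-TZVP//B3LYP-D3(BJ)/def2-SVP in the gas phase lies 1.8 kcal/mol over the calculated value and counts as a hit.

Zero-point energy is the vibrational energy that a molecule retains even at absolute zero. Counted with this term, the step has a barrier of 21.9 kcal/mol in electronic energy with zero-point energy above the separated molecules at ωB97M-V/def2-TZVP//B3LYP-D3(BJ)/def2-SVP in the gas phase. Going from electronic energy to electronic energy with zero-point energy at B3LYP-D3(BJ)/def2-SVP in the gas phase raises the barrier, counted from the separated molecules, by 1.7 kcal/mol. Enthalpy comes next, with a barrier of 21.1 kcal/mol in enthalpy above the separated molecules at ωB97M-V/def2-TZVP//B3LYP-D3(BJ)/def2-SVP in the gas phase. Going from electronic energy to enthalpy at B3LYP-D3(BJ)/def2-SVP in the gas phase moves the barrier, counted from the separated molecules, by 0.9 kcal/mol, which counts as about the same. Free energy is the following kind, and here the step shows a barrier of 35.9 kcal/mol in free energy (harmonic, 1 atm) above the separated molecules at ωB97M-V/def2-TZVP//B3LYP-D3(BJ)/def2-SVP in the gas phase. Going from electronic energy to free energy (harmonic, 1 atm) at B3LYP-D3(BJ)/def2-SVP in the gas phase raises the barrier, counted from the separated molecules, by 15.7 kcal/mol. A change of standard state leads to a barrier of 34.0 kcal/mol in free energy (harmonic, 1 M) above the separated molecules at ωB97M-V/def2-TZVP//B3LYP-D3(BJ)/def2-SVP in the gas phase. The treatment of the low modes then yields a barrier of 36.2 kcal/mol in free energy (low modes after Grimme, 1 atm) above the separated molecules at ωB97M-V/def2-TZVP//B3LYP-D3(BJ)/def2-SVP in the gas phase. With that treatment and the other standard state, the step has a barrier of 34.3 kcal/mol in free energy (low modes after Grimme, 1 M) above the separated molecules at ωB97M-V/def2-TZVP//B3LYP-D3(BJ)/def2-SVP in the gas phase.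

The path ends with a reaction energy in electronic energy between the minima at the two ends of the path at ωB97M-V/def2-TZVP//B3LYP-D3(BJ)/def2-SVP in the gas phase that comes to -25.2 kcal/mol. The geometry method gives a reaction energy in electronic energy between the minima at the two ends of the path at B3LYP-D3(BJ)/def2-SVP in the gas phase that comes to -28.8 kcal/mol. The separated molecules show a reaction energy in electronic energy between the separate, relaxed molecules of the two sides at ωB97M-V/def2-TZVP//B3LYP-D3(BJ)/def2-SVP in the gas phase that comes to -31.2 kcal/mol. The blind forecast of -28.0 kcal/mol for the reaction energy in electronic energy between the separate, relaxed molecules of the two sides at ωB97M-V/def2-TZVP//B3LYP-D3(BJ)/def2-SVP in the gas phase lies 3.2 kcal/mol over the calculated value.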